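In the step drawn below, which of the new bonds runs ahead of the other?

The reaction as drawn is `C1CC1[N+:9](=[CH2:7])[O-:8].C/[N:4]=[CH:3]/CC(F)(F)F>>C[N:4]1[O:8][N:9](C2CC2)[CH2:7][C@@H:3]1CC(F)(F)F`.

The step drawn here, read from left to right, is a 1,3-dipolar cycloaddition of a nitrone to an imine. This way round is one of two ways in which these two partners could add; calculation alone does not settle which way such partners take in an experiment.

What do the structures demand? Partner A is `[CH2:7]=[N+:9]([O-:8])C1CC1`, which bears C7, O8 and N9, and partner B is `C/[N:4]=[CH:3]/CC(F)(F)F`, which bears C3 and N4. On partner A, C7 is a methylene end, double-bonded to N9, which carries a formal positive charge, the cyclopropyl ring and O8, with its formal negative charge. On partner B, C3 is double-bonded to N4; N4 bears a methyl group, and C3 bears a methylene that carries the trifluoromethyl group. The product `C[N:4]1[O:8][N:9](C2CC2)[CH2:7][C@@H:3]1CC(F)(F)F` holds a five-membered ring. Two bonds form, C7-C3 and O8-N4. C7-N9 drops to a single bond, and C3-N4 drops to a single bond.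

Do these changes pass through an intermediate, or over one saddle point? The path has a single stage, and the saddle point has a single imaginary frequency of 413i cm-1. The transition state has the exo shape.

How long are the new bonds there? The optimised structure has lengths of 1.88 Å for C7-C3 and 2.21 Å for O8-N4 at the transition state. The path ends with C7-C3 at 1.56 Å at the product end of the path and O8-N4 at 1.51 Å.

The charges are IAO charges and the bond orders are of Wiberg's kind, in the IAO basis, at B3LYP-D3(BJ)/def2-SVP. Which of the two new bonds has come further by that measure? C7-C3 has covered 60% of the way to its product bond order at the transition state, while O8-N4 has covered 36% of the way to its product bond order. The bond order of C7-C3 at the transition state, 0.58, is larger than that of O8-N4, 0.32. Along the path O8-N4 lags behind C7-C3, with a synchronicity of 0.75 at the transition state. C7-C3 makes up 85% of the stretching of the two forming bonds in the imaginary mode.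

What of the two bonds drawn double in the partners? The calculation finds a bond order of 1.22 for C7-N9 at the transition state and a bond order of 1.41 for C3-N4.

Where does the saddle point lie between the two ends? The saddle point is central, and on average the two forming bonds stand at 48% of their change in bond order at the transition state.

Which partner gives electrons? Partner A has given up 0.11 e of charge at the transition state, and partner B has taken up 0.11 e of charge at the transition state. Inside partner A, the path runs from O8 with a charge of -0.52 e at the reactant end of the path to O8 with a charge of -0.38 e at the transition state. And the frontier orbitals? The gap from the HOMO of partner A to the LUMO of partner B at B3LYP-D3(BJ)/def2-SVP, 5.6 eV, is smaller than the gap from the HOMO of partner B to the LUMO of partner A at B3LYP-D3(BJ)/def2-SVP, 6.5 eV.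

How high is the climb to this saddle point? The setting, unless another is named: free energy (low modes after Grimme, 1 atm), ωB97M-V/def2-TZVP//B3LYP-D3(BJ)/def2-SVP, the gas phase, with a barrier measured from the complex of the two partners. Here the calculation gives a barrier of 29.8 kcal/mol at ωB97M-V/def2-TZVP//B3LYP-D3(BJ)/def2-SVP in the gas phase, in free energy (low modes after Grimme, 1 atm), above the complex of the two partners.

Where does the step end? The step closes with a reaction energy of 12.9 kcal/mol at ωB97M-V/def2-TZVP//B3LYP-D3(BJ)/def2-SVP in the gas phase, in free energy (low modes after Grimme, 1 atm), between the minima at the two ends of the path.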